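`CO[C:1]1=[C:10](C)[C@H:9]2[CH:3]=[C:7](C(F)(F)F)[C@@H:4]1[C:6](=O)[O:8]2>>O=[C:6]=[O:8].CO[c:1]1[cH:4][c:7](C(F)(F)F)[cH:3][cH:9][c:10]1C`

`CO[C:1]1=[C:10](C)[C@H:9]2[CH:3]=[C:7](C)[C@@H:4]1[C:6](=O)[O:8]2>>CO[c:1]1[cH:4][c:7](C)[cH:3][cH:9][c:10]1C.O=[C:6]=[O:8]`

As drawn, from left to right, either reaction is a retro-Diels-Alder loss of carbon dioxide from the bicyclic adduct of a 2-pyrone and an alkyne.

The single change between the two structures is the group on C7: the trifluoromethyl member bears a trifluoromethyl group there, the methyl member a methyl group. The rest of the drawing is common to both. Each reactant is a bridged bicycle whose bridgehead carbons, C4 and C9, each carry one hydrogen. Three bridges join them. One consists of C1 and C10, linked by a double bond, with a methoxy group on C1 and a methyl group on C10. Another consists of C7 and C3, also linked by a double bond, with hydrogen on C3. The remaining bridge is a cyclic ester unit: its carbonyl carbon C6 is attached to C4, and its ring oxygen O8 is attached to C9.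

In both members two bonds break, C4-C6 and C9-O8, and no bond forms between atoms that were previously unconnected. O8-C6 rises to a double bond. C4-C7, C4-C1, C3-C9 and C9-C10 gain double-bond character, while C7-C3 and C1-C10 become bonds of a benzene ring. C7 is the end of neither breaking bond. It is joined directly to C4, which loses its bond to C6, and it stands two bonds from C9, through C3. The products are carbon dioxide, built from C6, O8 and the carbonyl oxygen, and a substituted benzene with the ring atoms C1, C4, C7, C3, C9 and C10, where C4, C3 and C9 each retain their hydrogen.

Each structure is the one optimised in the gas phase, with the solvent model added by a single-point calculation; both members' barriers are counted from the reactant at its lowest located minimum; a gap is called only where it is larger than 1.0 kcal/mol; every barrier below is an electronic energy at B3LYP-D3(BJ)/def2-SVP.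

The trifluoromethyl member comes to a barrier of 12.2 kcal/mol in the gas phase, the methyl member to one of 10.6 kcal/mol: the methyl member has the lower barrier, by 1.6 kcal/mol.

In a conductor-like polarizable continuum model of toluene the calculation gives 11.4 kcal/mol for the trifluoromethyl member and 9.8 kcal/mol for the methyl member: the methyl member has the lower barrier, by 1.6 kcal/mol.

Between the gas phase and the conductor-like model of toluene the two barriers move by -0.8 kcal/mol (the trifluoromethyl member) and -0.8 kcal/mol (the methyl member); the gap, the methyl member's barrier less the trifluoromethyl member's, stays at -1.6 kcal/mol: unchanged to the tenth.

Across 329 counted pairs of 247 reactions in this class, barriers move by 0.5 kcal/mol in the median, gaps by 0.2 kcal/mol, each taken without its sign; in eight of ten pairs the gap moves by 0.4 kcal/mol at most; the order that is called in the gas phase, in 129 pairs, stands in the conductor-like model of toluene in 115, is turned round in none and is too close to call in 14; this pair is among those counted.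

As for a further pair of this class, the gap in the gas phase carries over to the conductor-like model of toluene as it is, within 0.4 kcal/mol in eight cases of ten; the barriers themselves move at least twice as far: 0.5 kcal/mol in the median against 0.2 kcal/mol; these numbers leave aside how near the continuum model comes to the truth.

This pair's gap moves by 0.0 kcal/mol, within the allowance of 0.4 kcal/mol; the order of the two holds, with the methyl member the lower in the gas phase as in the conductor-like model of toluene.

How often such an estimate holds was counted on some computed cases of the class; for further cases it may hold less often.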